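`CC[c:9]1[n:5][n:4](C)[c:7](=O)[o:3]1`

An ethyl group sits on C9 of the ring in `CC[c:9]1[n:5][n:4](C)[c:7](=O)[o:3]1`, a methyl group sits on N4, and C7 carries a carbonyl oxygen outside the ring. The whole step reads `CC[c:9]1[n:5][n:4](C)[c:7](=O)[o:3]1>>CC[C:9]#[N+:5][N-:4]C.O=[C:7]=[O:3]`. The step drawn here, read from left to right, is a loss of carbon dioxide from a 1,3,4-oxadiazol-2(3H)-one to a nitrile imine. The ring as drawn has five members, in the sequence C9, N5, N4, C7, O3, and O3 closes it back onto C9. C9 stands between N5 and O3, with a double bond to N5, and it holds the ethyl group through that group's methylene carbon. N4 is bonded to N5, C7 and the methyl carbon. C7 is bonded to N4, O3 and the carbonyl oxygen, which carries no label. O3 is the only oxygen in the ring, and it links C7 to C9. No ring atom carries hydrogen. Two ring bonds break, C9-O3 and N4-C7, and these two share no atom. The ring therefore opens into two fragments, and no atom passes from one to the other. The ethyl group and the methyl group each stay on their atoms. C7 and O3 leave with the carbonyl oxygen as carbon dioxide, where C7-O3 rises to a double bond. C9, N5 and N4 stay linked as a chain of three atoms, with the ethyl group at one end and the methyl group at the other. C9-N5 rises to a triple bond. N5 now bears a formal positive charge, and N4 bears a formal negative charge beside its methyl group. On geometries from B3LYP-D3(BJ)/def2-SVP throughout: electronic energies in the gas phase, with barriers from the reactant at its lowest located minimum. 54.2 kcal/mol at B3LYP/def2-SVP, 54.2 kcal/mol at B3LYP-D3(BJ)/def2-SVP: this step's barrier moves by 0.0 kcal/mol between the two. Eight of ten of the 82 steps of its class computed alike show a move between -0.2 kcal/mol and +0.2 kcal/mol, with a median of +0.1 kcal/mol: this step lies inside that span. Between B3LYP/def2-SVP and B3LYP-D3(BJ)/def2-SVP the class's median move is small, +0.1 kcal/mol: on a next step of this class computed alike it is the allowance that counts: 0.3 kcal/mol around the barrier at B3LYP/def2-SVP with the median added, as in eight of ten or more of these steps. On this step itself 54.2 kcal/mol with the median added gives 54.3 kcal/mol, 0.1 kcal/mol from the 54.2 kcal/mol at B3LYP-D3(BJ)/def2-SVP: within that allowance; with nothing added the two barriers lie 0.0 kcal/mol apart; this step is itself among the 82 steps counted.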